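I am looking at `CC(C)[N:7]=[N+:3]=[N-:9].C[C:5]#[C:2]c1ncco1>>CC(C)[n:7]1[n:3][n:9][c:2](-c2ncco2)[c:5]1C`: which bonds change, what sits at the reacting atoms, and how far along its path does the saddle point lie?

Start with the bonds that have to be made, and take them by their labels. Two bonds form: N7-C5 and N9-C2. No bond is broken outright: every pair of atoms joined on the left stays joined on the right. What changes for those pairs is how the bonds are drawn. N7-N3 and N3-N9 are drawn as double bonds on the left and as ring bonds on the right, and C5-C2 is drawn as a triple bond on the left and as a ring bond on the right.

Now look at the molecules that carry these labels. The azide `CC(C)[N:7]=[N+:3]=[N-:9]` is a chain of three nitrogens, N7, N3 and N9. An isopropyl group sits on N7, and as drawn N3 carries a formal positive charge and N9 a formal negative charge. The alkyne `C[C:5]#[C:2]c1ncco1` has its triple bond between C5 and C2. A methyl group sits on C5, and an oxazole ring sits on C2, joined through the ring carbon that stands between the ring's nitrogen and its oxygen. Neither C5 nor C2 bears a hydrogen.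

The step drawn here, read from left to right, is a 1,3-dipolar cycloaddition of an azide to an alkyne.

Follow the atoms across the arrow. Each end of the nitrogen chain meets one carbon of the alkyne: N7, with its isopropyl group, bonds to C5, with its methyl group, and N9, which bears no group, bonds to C2, with its oxazole ring. The product `C[c:5]1[c:2](-c2ncco2)[n:9][n:3][n:7]1C(C)C` is a triazole, and you can read its ring atom by atom: N7 is joined to N3, N3 to N9, N9 to C2, C2 to C5, and C5 back to N7. On that ring the isopropyl group stays on N7, the methyl group on the neighbouring C5, and the oxazole ring on C2, next to N9. N3 and N9 carry no group. At the saddle point the reacting atoms form a ring of five atoms, and a path was followed from there down to both ends.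

At B3LYP-D3(BJ)/def2-SVP in the gas phase: electronic energies, counted from the complex of the two partners; a bond's progress is the share made of its change in Wiberg bond order between the path's two ends.

21.5 kcal/mol up to the saddle point, -70.1 kcal/mol from end to end of the path.

The saddle point in numbers: N7-C5 2.18 Å (bond order 0.27) and N9-C2 2.24 Å (bond order 0.27).

On the mean the two forming bonds have come 21% of their way at the saddle point; the 204 steps of its class computed alike show a median of 22%, eight of ten between 21% and 24%: this step lies at the lower edge of that span, within a point of its end.

Cut in two at their median reaction energy, -66.6 kcal/mol, these steps stand so: the more downhill half has its saddle points at a median of 21%, the other half at 22%: within a point of each other: in this class the two halves do not part; this step is of the more downhill half.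

Beside two other classes computed alike, from the most downhill on, each with its median reaction energy and the median of how far the bonds have come at its saddle points: this step's own class, 204 steps: -66.6 kcal/mol, 22%; 65 steps of the kind a 1,3-shift of boron from carbon to oxygen in an alpha-boryl ketone: -15.1 kcal/mol, 51%; 54 steps of the kind a [2+2] cycloreversion of a 4-alkylidene beta-lactone to two ketenes: +24.5 kcal/mol, 57%.

On a next step of this step's class allow for 2 points to either side of the class's median: eight of ten or more of its steps lie within that.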